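`CO/[CH:5]=[CH:1]/[CH:7]=[CH2:2].O=[N+]([O-])[CH:4]=[CH2:9]`

I start with the drawings. One partner is `[CH2:9]=[CH:4][N+](=O)[O-]`, with the nitro group on C4 and a bare methylene end at C9. The other partner is a chain of four carbons with an oxygen on C5: `[CH2:2]=[CH:7]/[CH:1]=[CH:5]/OC` in the methoxy member, `[CH2:2]=[CH:7]/[CH:1]=[CH:5]/OC(C)=O` in the acetoxy member. Its other end, C2, is a bare methylene. Two bonds must form, C2-C9 and C5-C4, and a ring of six atoms closes. C5 carries the oxygen and C4 carries the nitro group, so C5-C4 joins the two substituted carbons. C7-C1 rises to a double bond, and C2-C7, C1-C5 and C4-C9 drop to single bonds. The one change is the group on C5, methoxy against acetoxy. That puts it directly on an atom that gains a bond.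

Now a blind forecast. The forecaster reasoned that the methoxy oxygen would give its lone pair freely to the chain. It reasoned that the acetoxy oxygen would lose part of that lone pair to its carbonyl, and it judged that oxygen a considerably weaker donor. The forecaster thought that a charge building at C5 would find better support from a methoxy oxygen. The forecaster expected the methoxy member to have the lower barrier, and it guessed a definite gap between the two.

Energies are given in electronic energy at ωB97M-V/def2-TZVP//B3LYP-D3(BJ)/def2-SVP in the gas phase, unless something else is named, and a barrier is counted from the separated molecules. On the order of the two members, the blind forecast that the methoxy member would have the lower barrier does not hold: the barrier in electronic energy above the separated molecules at ωB97M-V/def2-TZVP//B3LYP-D3(BJ)/def2-SVP in the gas phase for the acetoxy member, 10.4 kcal/mol, is lower than that for the methoxy member, 11.8 kcal/mol. The blind forecast of 3.0 kcal/mol for the gap by which the methoxy member would lie below the other, both barriers taken in electronic energy above the separated molecules at ωB97M-V/def2-TZVP//B3LYP-D3(BJ)/def2-SVP in the gas phase, came out 4.4 kcal/mol too large. Going from the methoxy member to the acetoxy member, the barrier in electronic energy above the separated molecules at ωB97M-V/def2-TZVP//B3LYP-D3(BJ)/def2-SVP in the gas phase of the acetoxy member lies 1.4 kcal/mol below that of the methoxy member.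

Now each transition state. The group stands on C5. I ask about C5-C4 now. In the optimised structures, C5-C4 at the transition state of the methoxy member, 2.68 Å, is longer than that bond at the transition state of the acetoxy member, 2.54 Å. The other forming bond is C2-C9. I take it the same way: C2-C9 at the transition state of the acetoxy member, 2.09 Å, is longer than that bond at the transition state of the methoxy member, 2.03 Å. Inside each member, C5-C4 at the transition state of the methoxy member, 2.68 Å, is longer than C2-C9, 2.03 Å, and C5-C4 at the transition state of the acetoxy member, 2.54 Å, is longer than C2-C9, 2.09 Å.

Bond orders come next, and the bond orders are of Wiberg's kind, in the IAO basis, at B3LYP-D3(BJ)/def2-SVP. I take the two forming bonds as a pair: the mean share of their change in bond order that the two forming bonds have made at the transition state of the methoxy member, 31%, and that at the transition state of the acetoxy member, 31%, are about the same. Then I take them one against the other. At the transition state of the methoxy member, C2-C9 is further along than C5-C4, and at the transition state of the acetoxy member, C2-C9 is further along than C5-C4. The transition state is early in both members. How evenly do the two bonds change? The synchronicity at the transition state of the acetoxy member, 0.61, is larger than that at the transition state of the methoxy member, 0.47.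

Now the end of the step. In the calculation, the reaction energy in electronic energy between the separate, relaxed molecules of the two sides at ωB97M-V/def2-TZVP//B3LYP-D3(BJ)/def2-SVP in the gas phase for the acetoxy member, -49.3 kcal/mol, is lower than that for the methoxy member, -45.5 kcal/mol.

Does the C5-C4 distance go along with the barrier here?

In this pair the lower barrier in electronic energy above the separated molecules at ωB97M-V/def2-TZVP//B3LYP-D3(BJ)/def2-SVP in the gas phase goes with the shorter C5-C4 distance at the transition state.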